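Start with what sits on the ring atoms in this reaction as drawn: `CC[C@@:4]1(CC(=O)OC)[CH2:1][C:9](=O)[O:6]1>>CC[C:4](CC(=O)OC)=[O:6].O=[C:9]=[CH2:1]`. C4 carries two groups beyond its ring bonds, an ethyl group and a side chain in which a methylene links it to a methyl ester. The step drawn here, read from left to right, is a [2+2] cycloreversion of a beta-lactone to a ketene and a carbonyl compound.

What, then, is the reactant `CC[C@@:4]1(CC(=O)OC)[CH2:1][C:9](=O)[O:6]1`? It is a four-membered ring of three carbons and one oxygen, made up of C4, C1, C9 and O6. Which atom stands next to which? C1 is a plain methylene with two hydrogens, and it sits between C4 and C9. C9 carries the carbonyl oxygen outside the ring and is joined to the ring oxygen O6. O6 closes the ring onto C4. The four substituents on C4 all differ, and the drawing marks it as a stereocentre. What about the ethyl group and the side-chain ester? None of their bonds is among those that change.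

Which bonds do change? Two bonds break, and both are ring bonds: C1-C4 breaks, and O6-C9 breaks. The ring comes apart into two fragments of two reacting atoms each, C4 with O6 and C1 with C9. In each fragment the bond that remains gains an order: C4-O6 rises to a double bond, and C1-C9 rises to a double bond. In `CC[C:4](=[O:6])CC(=O)OC`, C4 bears O6 as a ketone oxygen, beside the ethyl group and the ester side chain, and it is a stereocentre no longer. In the ketene `[CH2:1]=[C:9]=O`, C9 holds two double bonds, one to C1 and one to its carbonyl oxygen, and C1 keeps its two hydrogens.

Geometries from B3LYP-D3(BJ)/def2-SVP; on them electronic energies in the gas phase, barriers from the reactant at its lowest located minimum. The barrier of this step: 56.3 kcal/mol at M06-2X/def2-TZVP; 56.5 kcal/mol at ωB97M-V/def2-TZVP; the move, +0.2 kcal/mol. For that change the class's median is +0.7 kcal/mol over 161 steps computed alike; eight of ten lie between +0.1 kcal/mol and +1.6 kcal/mol; this step lies inside that span. For a next step of this class computed alike: add the class's median to the barrier at M06-2X/def2-TZVP and allow for 0.9 kcal/mol: so near the sum came to the barrier at ωB97M-V/def2-TZVP in eight of ten or more of these steps. Held against this step: the sum, 57.0 kcal/mol, lies 0.5 kcal/mol from the barrier at ωB97M-V/def2-TZVP, 56.5 kcal/mol: inside the allowance.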